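Bonds to sort out in `C[N:3]([C:8](c1cccc(Cl)c1)=[O:6])[SiH:2](C)C>>C/[N:3]=[C:8](\c1cccc(Cl)c1)[O:6][SiH:2](C)C`: Si2-O6 has to be made and Si2-N3 has to be broken. The step drawn here, read from left to right, is a 1,3-shift of a silyl group from nitrogen to oxygen.

Reactant first. It is a tertiary amide with a silyl group on its nitrogen. N3 carries three substituents: a methyl group, the silicon Si2 and the carbonyl carbon C8. Nitrogen has no hydrogen here. C8 has a double bond to O6, a single bond to N3 and a single bond to an aromatic ring. That ring is a benzene ring with one chlorine, meta to the point where C8 is attached; none of its atoms carries a label, and none of its bonds is on the list of changes. Si2 bears one hydrogen and two methyl groups, and these three substituents stay on it through the step, while its fourth bond changes partner. O6 starts out bonded to C8 alone and carries no formal charge. Reactant and product contain the same atoms, and both are neutral as drawn.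

In the product, Si2 is bonded to O6, C8-O6 drops to a single bond and N3-C8 rises to a double bond. N3 now bears the methyl group and the double bond to C8, while O6 bears C8 and Si2, making the product a silyl imidate.

On geometries from B3LYP-D3(BJ)/def2-SVP throughout: electronic energies in the gas phase, with barriers from the reactant at its lowest located minimum. -1.3 kcal/mol: by so much this step's barrier moves from M06-2X/def2-TZVP, 14.2 kcal/mol, to ωB97M-V/def2-TZVP, 12.9 kcal/mol. The 92 steps of its class computed alike show -1.3 kcal/mol in the median for that change, eight of ten between -1.7 kcal/mol and -0.8 kcal/mol: this step lies inside that span. Add the class's median to a barrier at M06-2X/def2-TZVP: in eight of ten or more of these steps the sum lay within 0.5 kcal/mol of the barrier at ωB97M-V/def2-TZVP; on a next step of the class allow for as much. For this step too the sum came within the allowance: 12.9 kcal/mol, 0.0 kcal/mol from its barrier at ωB97M-V/def2-TZVP; with nothing added the two barriers lie 1.3 kcal/mol apart; this step is one of the 92 steps counted.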